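`CO[C:6](=O)[C@:5]1(C)[CH:4]=[CH:2][CH:7]=[C:1]1Br`

Let us start with what stands on the board. We have a five-membered carbon ring, and C5 carries a methyl group and an ester group, joined through its carbonyl carbon C6. Right next to it, C1 carries a bromine atom. We write the step out in full: `CO[C:6](=O)[C@:5]1(C)[CH:4]=[CH:2][CH:7]=[C:1]1Br>>CO[C:6](=O)[C@:1]1(Br)[C:5](C)=[CH:4][CH:2]=[CH:7]1`. The ester group ends up on C1 beside the bromine, and the methyl group stays on C5. So C6-C5 breaks and C6-C1 forms. In the ring, C5-C4 and C7-C2 rise to double bonds, while C1-C7 and C2-C4 drop to single bonds. As drawn, from left to right, this step is a [1,5]-sigmatropic shift of an acyl group around a cyclopentadiene ring.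

What should the climb cost? The forecaster reasoned that the carbonyl carbon could bond to both ring carbons at once in a bridged transition state. That should put the barrier under what a plain alkyl group would need. The bromine on C1 was expected to make that carbon a little less willing to take the incoming group. The methyl group on C5 should push on the breaking bond. For the balance of the two sides, the forecaster argued that methyl on an alkene carbon would stabilise the diene, and that this gain should outweigh the loss of the bromine from its alkene carbon. It also expected bromine and ester on one carbon to cost some dipole repulsion. It concluded that the product should lie below the reactant.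

Now we need an energy. Energies are given in electronic energy at ωB97M-V/def2-TZVP//B3LYP-D3(BJ)/def2-SVP in the gas phase, unless something else is named, and a barrier is counted from the reactant at its lowest located minimum. For the saddle point of this shift the calculation arrives at a barrier in electronic energy above the reactant at its lowest located minimum at ωB97M-V/def2-TZVP//B3LYP-D3(BJ)/def2-SVP in the gas phase that comes to 35.8 kcal/mol. The blind forecast of 27.0 kcal/mol for the barrier in electronic energy above the reactant at its lowest located minimum at ωB97M-V/def2-TZVP//B3LYP-D3(BJ)/def2-SVP in the gas phase was 8.8 kcal/mol too low.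

From this bare electronic energy we walk along the kinds of energy. With zero-point energy on the board we have a barrier in electronic energy with zero-point energy above the reactant at its lowest located minimum at ωB97M-V/def2-TZVP//B3LYP-D3(BJ)/def2-SVP in the gas phase that comes to 34.3 kcal/mol. Enthalpy brings us to a barrier in enthalpy above the reactant at its lowest located minimum at ωB97M-V/def2-TZVP//B3LYP-D3(BJ)/def2-SVP in the gas phase that comes to 34.2 kcal/mol. Free energy comes next, and we write a barrier in free energy (harmonic, 1 atm) above the reactant at its lowest located minimum at ωB97M-V/def2-TZVP//B3LYP-D3(BJ)/def2-SVP in the gas phase that comes to 34.9 kcal/mol. Treating the low modes after Grimme, we arrive at a barrier in free energy (low modes after Grimme, 1 atm) above the reactant at its lowest located minimum at ωB97M-V/def2-TZVP//B3LYP-D3(BJ)/def2-SVP in the gas phase that comes to 34.4 kcal/mol. The standard state of a free energy fixes the concentration of each dissolved species to which that free energy refers. Taking that standard state, we write a barrier in free energy (harmonic, 1 M) above the reactant at its lowest located minimum at ωB97M-V/def2-TZVP//B3LYP-D3(BJ)/def2-SVP in the gas phase that comes to 34.9 kcal/mol. The low modes after Grimme, at that same state, leave us with a barrier in free energy (low modes after Grimme, 1 M) above the reactant at its lowest located minimum at ωB97M-V/def2-TZVP//B3LYP-D3(BJ)/def2-SVP in the gas phase that comes to 34.4 kcal/mol.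

Now the geometries stay and the level changes. The barrier in electronic energy above the reactant at its lowest located minimum in the gas phase, always with the saddle point and the minima on both sides as optimised at B3LYP-D3(BJ)/def2-SVP, comes to 33.2 kcal/mol at B3LYP-D3(BJ)/def2-SVP, 33.6 kcal/mol at B3LYP-D3(BJ)/6-31G(d), 34.1 kcal/mol at M06-2X/6-31G(d), 32.8 kcal/mol at PBE0-D3(BJ)/def2-TZVP and 35.8 kcal/mol at ωB97M-V/def2-TZVP. Pair by pair, set against B3LYP-D3(BJ)/def2-SVP, B3LYP-D3(BJ)/6-31G(d)//B3LYP-D3(BJ)/def2-SVP moves the barrier, counted from the reactant at its lowest located minimum, by 0.4 kcal/mol, which counts as about the same, both in electronic energy in the gas phase. In the same way, set against B3LYP-D3(BJ)/def2-SVP, M06-2X/6-31G(d)//B3LYP-D3(BJ)/def2-SVP moves the barrier, counted from the reactant at its lowest located minimum, by 0.9 kcal/mol, which counts as about the same, both in electronic energy in the gas phase. Finally, set against B3LYP-D3(BJ)/def2-SVP, PBE0-D3(BJ)/def2-TZVP//B3LYP-D3(BJ)/def2-SVP moves the barrier, counted from the reactant at its lowest located minimum, by 0.4 kcal/mol, which counts as about the same, both in electronic energy in the gas phase.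

Where does the step lead? We close the path with a -0.4 kcal/mol reaction energy in electronic energy between the minima at the two ends of the path at ωB97M-V/def2-TZVP//B3LYP-D3(BJ)/def2-SVP in the gas phase. We also write down a -1.5 kcal/mol reaction energy in electronic energy between the minima at the two ends of the path at B3LYP-D3(BJ)/def2-SVP in the gas phase. The step then shows a 0.8 kcal/mol reaction energy in electronic energy between the separate, relaxed molecules of the two sides at ωB97M-V/def2-TZVP//B3LYP-D3(BJ)/def2-SVP in the gas phase. The blind forecast of -2.0 kcal/mol for the reaction energy in electronic energy between the separate, relaxed molecules of the two sides at ωB97M-V/def2-TZVP//B3LYP-D3(BJ)/def2-SVP in the gas phase was 2.8 kcal/mol too low.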